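Watch the bonds that form and break in this step: `[CoH:1]<-1(<-[C-:2]#[O+])(<-[CH:5](CSC2C(C=C(NCCCCO)C(=O)C=2)=O)=[CH2:4]1)(<-[C-]#[O+])<-[P:6](C)(c1ccccc1)C>>[Co:1](<-[C-:2]#[O+])(<-[P:6](C)(C)c1ccccc1)([C@@H:5](CSC1C(C=C(NCCCCO)C(C=1)=O)=O)[CH3:4])<-[C-]#[O+]`. C4-H1 forms while Co1-H1 and Co1-C4 turn into an agostic contact. The change drawn is an insertion of an alkene into a cobalt-hydrogen bond that gives the branched alkyl. What sits on the metal? In the starting complex Co1 bears dimethylphenylphosphine and two carbon monoxide ligands, along with the hydride H1 and the alkene C5-C4, held side-on. C5 carries the quinone arm, tied on through sulfur, and the ring bears a hydroxybutylamino chain. Coordinates and energies stem from the neural network potential OrbMol v2; OrbMol v2 imitates ωB97M-V/def2-TZVPD, and a small network trained at that level on similar steps corrected energies and geometries alike. On Co1, P6 starts beside H1, and at the end it still stands beside H1. This is one step of the cycle, from a complex treated as formed. All three points were treated as singlets. One arrangement of the ligands was computed. No other reactive group of the molecule was tested.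

The forecaster had the structures, the type of step, the method and a remark on the start, and no number. The forecaster counted a saturated start and judged that insertion left an unsaturated alkyl, which could win back only part of the lost bonding through a weak agostic contact. It reasoned that the alkene had to turn into the plane of Co1-H1 first, at a cost in back-donation from a metal drained by its carbon monoxides, with the phosphine, a good donor, offsetting part of that cost. It expected the methyl and phenyl groups on P6 to press H1 toward the alkene, a small help, and also to crowd the turning arm on C5, a real steric cost of the branched path. It judged that the electron-poor arm made the alkene a slightly better acceptor, and it settled on a modest barrier with the turn folded into the climb. It weighed the strong carbon-hydrogen bond gained against the metal-hydrogen bond and the alkene hold lost, and it expected slight exothermicity, helped by the agostic contact or a folding of the arm. For the saddle point it expected an early, tight geometry, with Co1-H1 stretched only modestly and C4-H1 still long.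

How tall is the climb? Counting starts at the starting minimum, with gas-phase electronic energy. The path runs through a saddle point 9.3 kcal/mol above the start. A single starting conformer lies behind the barrier. On the barrier the forecaster offered 11.0 kcal/mol, which is 1.7 kcal/mol too high. The electronic energies contain no zero-point energy, and a hydrogen moves in this step. Where does the step end up? Counted from the start, the final form is 2.7 kcal/mol lower. The guess of -3.0 kcal/mol for end minus start ended up 0.3 kcal/mol too low.

What does the saddle point look like? Follow H1 first. Co1-H1 moves from 1.47 Å before the step to 1.49 Å at the transition state and to 1.76 Å after the step. On Co1-H1 at the transition state the forecaster offered 1.55 Å, which is 0.06 Å too long. Now take the carbon it reaches. At the saddle point C4-H1 is 1.67 Å, after the step 1.16 Å. The forecast of 1.70 Å for C4-H1 in the transition state ended up 0.03 Å too long. Co1-C4 moves from 2.05 Å before the step to 2.09 Å in the transition structure and to 2.21 Å after the step. What of the carbon that stays on the metal? Co1-C5 is 2.04 Å in the transition state and 1.96 Å after the step. And the old alkene bond? Before the step C5-C4 is 1.40 Å, at the transition state 1.41 Å, after the step 1.50 Å. Co1-C2 is 1.77 Å in the transition state, against 1.80 Å before the step and 1.76 Å after the step. Which angles frame the moving hydrogen? At the transition state the angle C5-Co1-H1 comes to 87°, and at the saddle point the angle Co1-H1-C4 comes to 83°. What becomes of the alkene's turn? The alkene starts turned across the bond from Co1 to H1 and has not fully lined up at the saddle point. The drawing leaves it out, but at the end H1 and C4 are still held by Co1, an agostic contact. Which carbon ends on cobalt was set by the drawing and not found by the calculation.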